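Start with me at the reactant end of the path, where every bond is still as drawn and you have two separate molecules to look at. Here is the reaction: `CC[CH:6]=[N+:2]=[N-:7].COC[C:3]#[CH:8]>>CC[C@H:6]1[N:2]=[N:7][C:3](COC)=[CH:8]1`. As drawn, from left to right, this step is a 1,3-dipolar cycloaddition of a diazo compound to an alkyne.

Take the left side first. The diazo compound `CC[CH:6]=[N+:2]=[N-:7]` is a chain of three atoms, C6, N2 and N7, and C6 carries an ethyl group and one hydrogen. Look at the formal charges: N2 is positive, N7 is negative, and the molecule as a whole is neutral. Double bonds are drawn from C6 to N2 and from N2 to N7. Now the other partner. The alkyne `COC[C:3]#[CH:8]` has a triple bond between C3 and C8. C8 carries one hydrogen, and C3 carries the methoxymethyl group.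

Next, go to the right of the arrow and read `CC[C@H:6]1[N:2]=[N:7][C:3](COC)=[CH:8]1`. You will find a ring of five atoms there. Walk round it with your finger: C6, N2, N7, C3, C8, and back to C6. Hold that against the two starting molecules and you can name what has to happen. Two bonds form: C6-C8 and N7-C3. C6-N2 drops to a single bond. C8-C3, triple in the alkyne, is a double bond in the ring. The ethyl group stays on C6, and the methoxymethyl group stays on C3.

You will want two conventions in hand from here on. To begin with, energies are given in electronic energy at B3LYP-D3(BJ)/def2-SVP in the gas phase and a barrier is counted from the complex of the two partners, unless something else is named. Also, the bond orders are of Wiberg's kind, in the IAO basis and the charges are IAO charges.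

Now follow the path, watching C6-C8 and N7-C3. Where does the transition state lie? The transition state comes at 28% of the stretch of the path in which the bonds change. At that spot, look at C6-C8 and N7-C3: the point at 28% of the stretch of the path in which the bonds change has an electronic energy at B3LYP-D3(BJ)/def2-SVP in the gas phase of 12.9 kcal/mol above the complex of the two partners, with 2.23 Å for C6-C8 (bond order 0.30), 2.41 Å for N7-C3 (0.22). How far have the two forming bonds come by then? At the transition state the two forming bonds stand, on average, at 24% of their change in bond order; under 40% counts as early and over 60% as late, so it is early; the per cent of the stretch measures something else, the place on the way. How high is the climb to this saddle point? In the calculation it comes out as a 12.9 kcal/mol barrier at B3LYP-D3(BJ)/def2-SVP in the gas phase, in electronic energy, above the complex of the two partners. Right beside it stands a 15.2 kcal/mol barrier at ωB97M-V/def2-TZVP//B3LYP-D3(BJ)/def2-SVP in the gas phase, in electronic energy, above the complex of the two partners. The path runs in one stage.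

Keep your eye on C6-C8 and N7-C3 as you go on along the path: the point at 98% of the stretch of the path in which the bonds change has an electronic energy at B3LYP-D3(BJ)/def2-SVP in the gas phase of 41.9 kcal/mol below the complex of the two partners, with 1.53 Å for C6-C8 (bond order 1.00), 1.56 Å for N7-C3 (0.98). At 98% of that stretch the path is not yet at its end: the energy there lies 11.7 kcal/mol above the minimum at the product end of the path. For the step as a whole, the calculation gives a -53.6 kcal/mol reaction energy at B3LYP-D3(BJ)/def2-SVP in the gas phase, in electronic energy, between the minima at the two ends of the path.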